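Start from the drawing: `COc1ccccc1[S@@:1](C)=O.C[C:9](=[O:5])[O:2][OH:8]>>COc1ccccc1[S@@:1](C)(=O)=[O:8].C[C:9]([OH:5])=[O:2]`. On the left, S1 carries a methyl group, an oxygen and an aromatic ring, and that ring has a methoxy group on the carbon next to the one bonded to S1. In the second molecule, O8 carries H8 and is bonded to O2. O2 is bonded to C9, and C9 also carries a methyl group and a double bond to O5.

Now compare the two sides. S1-O8 forms and H8-O5 forms, while O8-H8 breaks and O8-O2 breaks. C9-O5 drops to a single bond and O2-C9 rises to a double bond. S1 then carries two oxygens, with its methyl group and aromatic ring still in place, and the molecule left behind keeps C9 and its methyl group, with the former H8 now on O5. As drawn, from left to right, this step is an oxidation of a sulfoxide to a sulfone by a peracid.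

How high is the barrier on the way there? From which starting point is it counted, and how far does the number move with that starting point and with the method? For the heights that come next, barriers are counted from the separated molecules; unless something else is named they are given in electronic energy, in the gas phase, at ωB97M-V/def2-TZVP//B3LYP-D3(BJ)/def2-SVP. The climb to the saddle point comes to a 17.1 kcal/mol barrier in electronic energy above the separated molecules at ωB97M-V/def2-TZVP//B3LYP-D3(BJ)/def2-SVP in the gas phase.

What happens if the count starts at the minimum at the reactant end of the path, where the two molecules already lie together? That zero gives a 21.7 kcal/mol barrier in electronic energy above the complex of the two partners at ωB97M-V/def2-TZVP//B3LYP-D3(BJ)/def2-SVP in the gas phase. The distance between the two zeros can also be read at the level used for the geometries. Counted from the complex of the two partners the barrier in electronic energy at B3LYP-D3(BJ)/def2-SVP in the gas phase is 7.8 kcal/mol higher than counted from the separated molecules. The depth of the complex is no sharp number here: in a double-zeta basis close partners borrow each other's basis functions, and that lowers both the complex and the transition state by a few kcal/mol against the separated molecules.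

Now keep the geometries and change the method alone. The barrier in electronic energy above the separated molecules in the gas phase, always with the saddle point and the minima on both sides as optimised at B3LYP-D3(BJ)/def2-SVP, comes to 5.4 kcal/mol at B3LYP-D3(BJ)/def2-SVP, 4.3 kcal/mol at B3LYP-D3(BJ)/6-31G(d), 6.0 kcal/mol at B3LYP-D3(BJ)/def2-TZVP, 20.3 kcal/mol at M06-2X/def2-TZVP and 17.1 kcal/mol at ωB97M-V/def2-TZVP. Each shift can then be read against the level of the geometries. In electronic energy in the gas phase, the change from B3LYP-D3(BJ)/def2-SVP to B3LYP-D3(BJ)/6-31G(d)//B3LYP-D3(BJ)/def2-SVP lowers the barrier, counted from the separated molecules, by 1.1 kcal/mol. Next, in electronic energy in the gas phase, the change from B3LYP-D3(BJ)/def2-SVP to B3LYP-D3(BJ)/def2-TZVP//B3LYP-D3(BJ)/def2-SVP moves the barrier, counted from the separated molecules, by 0.6 kcal/mol, which counts as about the same. Then, in electronic energy in the gas phase, the change from B3LYP-D3(BJ)/def2-SVP to M06-2X/def2-TZVP//B3LYP-D3(BJ)/def2-SVP raises the barrier, counted from the separated molecules, by 14.9 kcal/mol.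

Where does the step lead once O8 is bonded to S1? The path ends with a -61.9 kcal/mol reaction energy in electronic energy between the minima at the two ends of the path at B3LYP-D3(BJ)/def2-SVP in the gas phase. The step closes with a -76.3 kcal/mol reaction energy in electronic energy between the minima at the two ends of the path at ωB97M-V/def2-TZVP//B3LYP-D3(BJ)/def2-SVP in the gas phase.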